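`CO[c:5]1[cH:4][cH:8]o[cH:2]1.Clc1cccc(C[CH:6]=[O:9])c1`

How high is the barrier of this step, and is that one number or several?

Start with what the structures carry. In the furan, C5 bears the methoxy group and sits next to C2, and C2 and C8 are the two ring carbons bonded to the ring oxygen. In the aldehyde, C6 carries the carbonyl oxygen O9 and a methylene that leads to the chlorophenyl ring. The reaction as drawn is `CO[c:5]1[cH:4][cH:8]o[cH:2]1.Clc1cccc(C[CH:6]=[O:9])c1>>CO[C:5]1=[CH:4][C@H:8]2O[C@@H:2]1[C@H:6](Cc1cccc(Cl)c1)[O:9]2`.

The step drawn here, read from left to right, is a hetero-Diels-Alder reaction of a diene with a heterodienophile.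

C2-C6 and C8-O9 form as new bonds, C6-O9 drops to a single bond, and C5-C4 rises to a double bond.

From the structures one would expect the methoxy group to make C2 the most nucleophilic carbon of the ring, and C6 should be the electrophilic end of the carbonyl. The forecaster reasoned that this pairing was well matched, but it judged an aldehyde without Lewis acid activation to be a reluctant partner. For the whole step, the forecaster reasoned that the furan would give up its ring stabilization and the strong carbonyl pi bond. It expected a carbon-carbon and a carbon-oxygen single bond in exchange, and it concluded that the net change should be only mildly downhill.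

Unless something else is named, barriers are counted from the separated molecules and given in electronic energy, in the gas phase, at ωB97M-V/def2-TZVP//B3LYP-D3(BJ)/def2-SVP. The calculation arrives at a 17.7 kcal/mol barrier at ωB97M-V/def2-TZVP//B3LYP-D3(BJ)/def2-SVP in the gas phase, in electronic energy, above the separated molecules. The blind forecast of 26.0 kcal/mol for the barrier in electronic energy above the separated molecules at ωB97M-V/def2-TZVP//B3LYP-D3(BJ)/def2-SVP in the gas phase lies 8.3 kcal/mol over the calculated value.

Now change the kind of energy, one term at a time. The next kind brings a 19.7 kcal/mol barrier at ωB97M-V/def2-TZVP//B3LYP-D3(BJ)/def2-SVP in the gas phase, in electronic energy with zero-point energy, above the separated molecules. The enthalpy of activation is the heat content of the saddle point minus that of the separated molecules, with zero-point and thermal energy included. Its value appears as an 18.8 kcal/mol barrier at ωB97M-V/def2-TZVP//B3LYP-D3(BJ)/def2-SVP in the gas phase, in enthalpy, above the separated molecules. Next stands a 34.0 kcal/mol barrier at ωB97M-V/def2-TZVP//B3LYP-D3(BJ)/def2-SVP in the gas phase, in free energy (harmonic, 1 atm), above the separated molecules. The low-mode treatment gives a 34.5 kcal/mol barrier at ωB97M-V/def2-TZVP//B3LYP-D3(BJ)/def2-SVP in the gas phase, in free energy (low modes after Grimme, 1 atm), above the separated molecules. Changing the standard state gives a 32.1 kcal/mol barrier at ωB97M-V/def2-TZVP//B3LYP-D3(BJ)/def2-SVP in the gas phase, in free energy (harmonic, 1 M), above the separated molecules and a 32.6 kcal/mol barrier at ωB97M-V/def2-TZVP//B3LYP-D3(BJ)/def2-SVP in the gas phase, in free energy (low modes after Grimme, 1 M), above the separated molecules.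

Now hold the geometries fixed and change the method. On the geometries optimised at B3LYP-D3(BJ)/def2-SVP, the saddle point's and those of the minima on both sides, the barrier in electronic energy above the separated molecules in the gas phase comes to 16.4 kcal/mol at B3LYP-D3(BJ)/def2-SVP, 19.8 kcal/mol at B3LYP-D3(BJ)/def2-TZVP, 12.2 kcal/mol at PBE0-D3(BJ)/def2-SVP, 18.0 kcal/mol at ωB97X-D/6-311+G(d,p) and 17.7 kcal/mol at ωB97M-V/def2-TZVP. Set against the geometry's own level, from B3LYP-D3(BJ)/def2-SVP to B3LYP-D3(BJ)/def2-TZVP//B3LYP-D3(BJ)/def2-SVP the barrier, counted from the separated molecules, rises by 3.4 kcal/mol; both barriers are in electronic energy in the gas phase. In the next comparison, from B3LYP-D3(BJ)/def2-SVP to PBE0-D3(BJ)/def2-SVP//B3LYP-D3(BJ)/def2-SVP the barrier, counted from the separated molecules, falls by 4.2 kcal/mol; both barriers are in electronic energy in the gas phase. And in the third, from B3LYP-D3(BJ)/def2-SVP to ωB97X-D/6-311+G(d,p)//B3LYP-D3(BJ)/def2-SVP the barrier, counted from the separated molecules, rises by 1.6 kcal/mol; both barriers are in electronic energy in the gas phase.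

The solvent models come last. At B3LYP-D3(BJ)/def2-SVP, in electronic energy, a conductor-like polarizable continuum model of acetonitrile in place of the gas phase moves the barrier, counted from the separated molecules, by 0.2 kcal/mol: the two values count as about the same, and at B3LYP-D3(BJ)/def2-SVP, in electronic energy, the SMD (solvation model based on density) continuum model of acetonitrile in place of the gas phase moves the barrier, counted from the separated molecules, by 0.0 kcal/mol: the two values count as about the same. For toluene, at B3LYP-D3(BJ)/def2-SVP, in electronic energy, a conductor-like polarizable continuum model of toluene in place of the gas phase moves the barrier, counted from the separated molecules, by 0.1 kcal/mol: the two values count as about the same, and at B3LYP-D3(BJ)/def2-SVP, in electronic energy, the SMD (solvation model based on density) continuum model of toluene in place of the gas phase moves the barrier, counted from the separated molecules, by 0.6 kcal/mol: the two values count as about the same.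

Where does the step lead? The step has a reaction energy of -6.2 kcal/mol at ωB97M-V/def2-TZVP//B3LYP-D3(BJ)/def2-SVP in the gas phase, in electronic energy, between the separate, relaxed molecules of the two sides. As to that figure, the blind forecast of -3.0 kcal/mol for the reaction energy in electronic energy between the separate, relaxed molecules of the two sides at ωB97M-V/def2-TZVP//B3LYP-D3(BJ)/def2-SVP in the gas phase lies 3.2 kcal/mol over the calculated value. The path itself shows a reaction energy of 3.3 kcal/mol at ωB97M-V/def2-TZVP//B3LYP-D3(BJ)/def2-SVP in the gas phase, in electronic energy, between the minima at the two ends of the path. That path also shows a reaction energy of 9.3 kcal/mol at B3LYP-D3(BJ)/def2-SVP in the gas phase, in electronic energy, between the minima at the two ends of the path.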